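`Cl[B-:8](Cl)([CH2:6][CH:7]=[CH2:1])[N+:5](C1CCC1)=[CH2:9]`

A: The bond to make is C1-C9 and the bond to break is C6-B8, in this step: `Cl[B-:8](Cl)([CH2:6][CH:7]=[CH2:1])[N+:5](C1CCC1)=[CH2:9]>>Cl[B:8](Cl)[N:5](C1CCC1)[CH2:9][CH2:1][CH:7]=[CH2:6]`. The step drawn here, read from left to right, is a transfer of the allyl group from boron to the imine carbon within the adduct of an allylborane with an imine, over a ring of six, giving an aminoborane.

B: Read the reactant for me, atom by atom.

A: B8 carries two chlorines, the methylene carbon C6 and the nitrogen N5, and it bears the formal negative charge. N5 bears the formal positive charge, holds the cyclobutyl ring and is double-bonded to the methylene carbon C9. From C6 the chain runs to C7, and C7 is double-bonded to the terminal carbon C1.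

B: So C1 is the terminal carbon of the allyl group, and C9 is the atom it has to reach.

A: Yes. Going round from C1 through C7, C6, B8 and N5 to C9 gives six atoms, and the C1-C9 link closes them into a ring.

B: Now the rest of that ring, as drawn.

A: C7-C6 rises to a double bond, C1-C7 drops to a single bond, and N5-C9 drops to a single bond. B8 and N5 are bonded on both sides of the arrow. In the product, B8 keeps its two chlorines, and neither B8 nor N5 bears a formal charge. N5 holds the cyclobutyl ring and C9, and C6 is a terminal carbon, double-bonded to C7.

B: Then follow the path from the reactant end.

A: Here the level is B3LYP-D3(BJ)/def2-SVP in the gas phase, energies are told in electronic energy and a barrier is measured from the minimum at the reactant end of the path, save where something else is named. By bond order is meant the Wiberg bond order in the IAO basis, by charge the IAO charge. For C1-C9 and C6-B8, once 25% of the stretch of the path in which the bonds change lies behind, the electronic energy at B3LYP-D3(BJ)/def2-SVP in the gas phase has come to 8.5 kcal/mol above the minimum at the reactant end of the path; C1-C9 measures 2.41 Å (bond order 0.17), C6-B8 measures 1.71 Å (0.80).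

B: Where does the transition state lie?

A: 49% of the stretch of the path in which the bonds change lies before the transition state. The path has a single stage. At that saddle point the six reacting atoms form a boat.

B: How far have the two bonds changed there?

A: At the transition state the two forming and breaking bonds stand, on average, at 44% of their change in bond order; under 40% counts as early and over 60% as late, so it is central; the per cent of the stretch measures something else, the place on the way.

B: How high is that saddle point?

A: The calculation finds a 13.6 kcal/mol barrier above the minimum at the reactant end of the path, in electronic energy at B3LYP-D3(BJ)/def2-SVP in the gas phase. Alongside it stands an 18.1 kcal/mol barrier above the minimum at the reactant end of the path, in electronic energy at ωB97M-V/def2-TZVP//B3LYP-D3(BJ)/def2-SVP in the gas phase.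

B: Take the same two bonds past the saddle point.

A: For C1-C9 and C6-B8, once 75% of the stretch of the path in which the bonds change lies behind, the electronic energy at B3LYP-D3(BJ)/def2-SVP in the gas phase has come to 1.4 kcal/mol above the minimum at the reactant end of the path; C1-C9 measures 1.73 Å (bond order 0.85), C6-B8 measures 2.23 Å (0.22). The path goes on beyond the point at 75% of that stretch: the energy there is still 22.9 kcal/mol above the minimum at the product end of the path. The step has a -21.5 kcal/mol reaction energy between the minima at the two ends of the path, in electronic energy at B3LYP-D3(BJ)/def2-SVP in the gas phase.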